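Notes to self on this step. The forecaster could see the structures, the bonds that change, the level and the medium; it could see no number of the calculation. This is what it had in front of it: `CC(=O)[CH:9]=[N+:7]=[N-:2].CCC(=O)[C:5](C)=[CH2:4]>>CCC(=O)[C@:5]1(C)[C@H:9](C(C)=O)[N:7]=[N:2][CH2:4]1`. The step drawn here, read from left to right, is a 1,3-dipolar cycloaddition of a diazo compound to an alkene. Partner A is `CC(=O)[CH:9]=[N+:7]=[N-:2]`, which bears N2, N7 and C9, and partner B is `[CH2:4]=[C:5](C)C(=O)CC`, which bears C4 and C5.

Reading the drawing: C9 carries the acetyl group and sits at the end of the chain C9, N7, N2. C5 carries a methyl group and the propanoyl group, and C4 is a bare methylene end. C9-C5 and N2-C4 form, and the product is a five-membered ring of C5, C9, N7, N2 and C4. C9-N7 drops to a single bond, and so does C5-C4.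

The forecaster reasoned that the acetyl group on C9 would make this a sluggish diazo compound. It argued that joining C9 to the substituted carbon C5 would give up the polar matching. The forecaster thought that the methyl and propanoyl groups on C5 would also cost energy as the two molecules approached. These two points were expected to push the barrier up. The forecaster reasoned that the carbon-carbon bond would normally be the stronger of the new bonds but would be pushed back at C5, so it expected only mild asynchronicity. It pictured both forming bonds as clearly engaged but still beyond their final lengths. It concluded that the transition state should be central.

Now the optimised structure. The saddle point comes with a single imaginary frequency of 444i cm-1. Along the path the bonds change in one stage.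

Start at the carbon end of the diazo compound. There the optimised structure has a C9-C5 distance of 2.31 Å at the transition state. The forecast of 2.35 Å for C9-C5 came out 0.04 Å too long, which counts as a hit. On the nitrogen end the saddle point shows an N2-C4 distance of 2.03 Å, and the forecast of 2.45 Å for N2-C4 came out 0.42 Å too long. The path finishes with a C9-C5 distance of 1.58 Å at the product end of the path and an N2-C4 distance of 1.47 Å.

By bond order is meant the Wiberg bond order in the IAO basis, by charge the IAO charge, at B3LYP-D3(BJ)/def2-SVP. Next question: how far have the bonds come? The saddle point has C9-C5 with a bond order of 0.32 at the transition state and N2-C4 with a bond order of 0.45. Beside them stand C9-N7 with a bond order of 1.24, C5-C4 with a bond order of 1.43 and N7-N2 with a bond order of 2.22. On average the two forming bonds stand at 39% of their change in bond order. The blind forecast that the transition state would be central does not hold: the saddle point is early.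

Now for what the step costs. Energies are given in electronic energy at ωB97M-V/def2-TZVP//B3LYP-D3(BJ)/def2-SVP in the gas phase and a barrier is counted from the separated molecules, unless something else is named. The climb can be split into distortion and interaction, and the 25.6 kcal/mol of electronic energy to distort partner A, the 11.3 kcal/mol of electronic energy to distort partner B and the electronic interaction energy of -25.5 kcal/mol between them add up to the barrier of 11.4 kcal/mol in electronic energy above the separated molecules at B3LYP-D3(BJ)/def2-SVP in the gas phase. For the whole step, the calculation has a -29.2 kcal/mol reaction energy at ωB97M-V/def2-TZVP//B3LYP-D3(BJ)/def2-SVP in the gas phase, in electronic energy, between the separate, relaxed molecules of the two sides. Back at the saddle point, the climb comes out as a 16.5 kcal/mol barrier at ωB97M-V/def2-TZVP//B3LYP-D3(BJ)/def2-SVP in the gas phase, in electronic energy, above the separated molecules. The blind forecast of 21.5 kcal/mol for the barrier in electronic energy above the separated molecules at ωB97M-V/def2-TZVP//B3LYP-D3(BJ)/def2-SVP in the gas phase came out 5.0 kcal/mol too high.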